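Where on its path does the saddle point of the step `C[C:9]1=[C:6](C)[C@@H:3](Br)[C:2]1=O>>C[C:9](/[C:6](C)=[CH:3]/Br)=[C:2]=O` lie, and how does that stand among the steps of its class?

C2-C3 is the one bond that breaks, and three bonds change order: C2-C9 rises to a double bond, C6-C3 rises to a double bond and C9-C6 drops to a single bond. As drawn, from left to right, this step is an electrocyclic ring opening of a cyclobutenone to a vinylketene.

The reactant, `C[C:9]1=[C:6](C)[C@@H:3](Br)[C:2]1=O`, is a four-membered carbon ring. Its ring atoms run C2, C3, C6, C9 and back to C2. It has two double bonds as drawn, one from C2 to oxygen and one between C9 and C6. The product, `C[C:9](=[C:2]=O)/[C:6](C)=[CH:3]/Br`, has no ring. Its chain runs from the oxygen through C2, C9 and C6 to C3, and it has three double bonds as drawn: oxygen to C2, C2 to C9, and C6 to C3. The atoms stay the same in number and kind, so reactant and product are isomers.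

C2 is the carbonyl carbon. In the reactant it has three neighbours, the oxygen, C3 and C9; in the product it has two, the oxygen and C9, with a double bond to each. C3 carries the bromine. It is the one drawn stereocentre of the reactant, with bromine, hydrogen, C2 and C6 on it. In the product it carries bromine, hydrogen and C6, and the stereocentre is gone: C3 is now an alkene carbon. The bromine therefore stands on one of the two atoms of the breaking bond, and the carbonyl oxygen on the other.

C6 and C9 each bear a methyl group in both structures, and neither carries a hydrogen. C6 is a neighbour of C3, and C9 is a neighbour of C2. Each atom of the breaking bond thus has a methyl-bearing carbon next to it. In the product, the methyl group on C9 stands on the ketene unit of C9, C2 and the oxygen, and the methyl group on C6 stands on the alkene whose other end, C3, holds the bromine. A single bond between C9 and C6 joins the two units. The bonds to bromine and to the methyl groups are drawn alike on both sides.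

At B3LYP-D3(BJ)/def2-SVP in the gas phase: electronic energies, counted from the minimum at the reactant end of the path; a bond's progress is the share made of its change in Wiberg bond order between the path's two ends. 26.3 kcal/mol is the barrier, +7.4 kcal/mol the reaction energy. At the saddle point C2-C3 measures 2.13 Å (bond order 0.38). The breaking bond has come 61% of its way at the saddle point; the 632 steps of its class computed alike show a median of 59%, eight of ten between 56% and 63%: this step lies inside that span. Halved at the median of their reaction energies, -1.5 kcal/mol, these steps show a median of 58% at the saddle points of the half with the lower reaction energies and of 60% in the other half: in this class the bonds have come less far at the saddle points of the steps with the lower reaction energies; this step is of the half with the higher reaction energies. Three classes computed alike, in the order of their median reaction energies, each with that median and with the median of how far the bonds have come at its saddle points: 166 steps of the kind an intramolecular Diels-Alder reaction: -36.3 kcal/mol, 35%; 68 steps of the kind a [2+2] cycloaddition of two ketenes to a cyclobutane-1,3-dione: -27.8 kcal/mol, 39%; this step's own class, 632 steps: -1.5 kcal/mol, 59%. Eight of ten or more of the steps of this step's class keep within 4 points of its median; allow for as much on a next step of the class; less far the lower that next step's reaction energy.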